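`C[C:1](N)([CH:7]=O)[C:4](N)=[C:5]=[CH2:8]`

Two bonds have to change hands here: C5-C7 forms and C1-C7 breaks. Everything else that can be said is best taken slowly, one question at a time.

What do the drawn structures show? The reactant is `C[C:1](N)([CH:7]=O)[C:4](N)=[C:5]=[CH2:8]`. C1 is a carbon with four single bonds: to a methyl group, to an amino group, to the aldehyde carbon C7 and to C4. C4 bears a second amino group and is doubly bonded to C5, which in turn is doubly bonded to the terminal methylene carbon C8. The product is `C/[C:1](N)=[C:4](\N)[C:5]([CH:7]=O)=[CH2:8]`. There the aldehyde group sits on C5. C4-C1 rises to a double bond, and C4-C5 drops to a single bond. The whole change reads `C[C:1](N)([CH:7]=O)[C:4](N)=[C:5]=[CH2:8]>>C/[C:1](N)=[C:4](\N)[C:5]([CH:7]=O)=[CH2:8]`. The aldehyde carbon moves from one end of the chain C1, C4, C5 to the other, so the reacting atoms C1, C4, C5 and C7 close a ring of four atoms at the transition state.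

Three things are open. Where on the path does the transition state lie? How do the two bonds to C7 stand where the energy is high? And how high is the climb?

A word on what is being counted comes before any bond order: the bond orders are of Wiberg's kind, in the IAO basis. The energies need a convention as well: unless something else is named, an energy here is an electronic energy at B3LYP-D3(BJ)/def2-SVP in the gas phase, and a barrier is counted from the minimum at the reactant end of the path.

Does the migration pause anywhere on its way? According to the calculation, the path runs in one stage. As for the place of the saddle point, the calculation finds that the transition state comes at 26% of the stretch of the path in which the bonds change, and judged by how far the bond changes have come, the transition state is central.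

What needs to be known next is how C7 is held close to that place. It is attached to C1 in the reactant and to C5 in the product, and the thing to look at is the pair of distances from C7 to these two carbons, each with its bond order. In the calculation, 25% into the stretch of the path in which the bonds change, the electronic energy at B3LYP-D3(BJ)/def2-SVP in the gas phase stands at 38.1 kcal/mol above the minimum at the reactant end of the path; C5-C7 is 1.87 Å long (bond order 0.53), C1-C7 is 1.79 Å long (0.60). On the progress of each bond by itself, C5-C7 reaches half of its change at 25% of the stretch of the path in which the bonds change, and C1-C7 reaches half of its change at 29% of that stretch.

Where does C7 stand further on, beyond the saddle point? The same two distances and the energy are again what to read. The calculation finds that 50% into the stretch of the path in which the bonds change, the electronic energy at B3LYP-D3(BJ)/def2-SVP in the gas phase stands at 11.9 kcal/mol above the minimum at the reactant end of the path; C5-C7 is 1.54 Å long (bond order 0.92), C1-C7 is 2.40 Å long (0.11).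

That leaves the height of the climb. For the path followed above, the calculation gives a barrier of 38.2 kcal/mol in electronic energy above the minimum at the reactant end of the path at B3LYP-D3(BJ)/def2-SVP in the gas phase. How does the number come out with a second method on the same geometries? There the calculation gives a barrier of 39.7 kcal/mol in electronic energy above the minimum at the reactant end of the path at ωB97M-V/def2-TZVP//B3LYP-D3(BJ)/def2-SVP in the gas phase.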